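Student: How do I tell how high the barrier is for this ring opening, and where its transition state lies?

The problem as it is set reads like this. Take the reaction `O[C@@:1]12CO[C@@H:5]1[CH2:8]2>>O[C:1]1=[CH:8][CH2:5]OC1`. How high is the barrier above the reactant, and is the transition state early, central or late? The convention comes next.

The energies at B97-D3/def2-mSVP are electronic energies in the gas phase, each side as the set optimised it: the energies and the saddle point come from the data set of Grambow, Pattanaik and Green, which checked that the motion of the imaginary mode fits the bonds that change and reports no path followed down from the saddle point. Ours, at B3LYP-D3(BJ)/def2-SVP on the set's geometries, are the bond orders (Wiberg, IAO basis), the IAO charges and any energy named at that level.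

Begin with the drawn structures. The reactant `O[C@@:1]12CO[C@@H:5]1[CH2:8]2` holds a three-membered carbon ring made of C1, C5 and C8. C1 carries the hydroxyl group and C5 is bonded to the ring oxygen. In the product `O[C:1]1=[CH:8][CH2:5]OC1` there is one five-membered ring. Between the two pictures C1-C5 breaks, C8-H8 breaks, C5-H8 forms, and C1-C8 rises to a double bond. The reacting atoms H8, C8, C1 and C5 make a ring of four atoms at the transition state.

Now the height. The forecaster reasoned that a hydrogen shift joined to carbon-carbon cleavage is costly. It reasoned that the opening of the small fused rings should soften the cost, and that the hydroxyl group and the ring oxygen should help the carbons at either side of the breaking bond. The calculation gives a 61.7 kcal/mol barrier above the reactant. On the barrier: the blind forecast of 44.0 kcal/mol for the barrier was 17.7 kcal/mol too low. The calculation also gives a reaction energy that comes to -35.3 kcal/mol. For the back reaction it gives a reverse barrier of 97.0 kcal/mol above the product.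

Next, where does H8 sit? The forecaster expected the hydrogen to remain closer to its origin C8 than to its goal C5. The calculated saddle point shows C5-H8 at 1.21 Å and C8-H8 at 1.44 Å and C1-C5 at 1.55 Å at the transition state. On the forming bond: the forecast of 1.45 Å for C5-H8 was 0.24 Å too long. On the breaking bond to hydrogen: the forecast of 1.28 Å for C8-H8 was 0.16 Å too short.

How far has each bond changed? In bond order, C5-H8 has made 62% of its change in bond order, and C8-H8 has made 67% of its change in bond order. For the ring bond, C1-C5 has made 11% of its change in bond order. On the position, on average the three forming and breaking bonds stand at 47% of their change in bond order, and the saddle point is central.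

In short: a barrier of 61.7 kcal/mol above the reactant at B97-D3/def2-mSVP; a central transition state.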